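`FC(F)(F)[C:3]#[N+:5][S-:1].N#CC/[N:7]=[CH:9]/c1ccccc1>>N#CC[N:7]1[C:3](C(F)(F)F)=[N:5][S:1][C@H:9]1c1ccccc1`

`FC(F)(F)[C:3]#[N+:5][S-:1].FC(F)(F)/[N:7]=[CH:9]/c1ccccc1>>FC(F)(F)[C:3]1=[N:5][S:1][C@H:9](c2ccccc2)[N:7]1C(F)(F)F`

Taken from left to right as drawn, the one reaction is a 1,3-dipolar cycloaddition of a nitrile sulfide to an imine and so is the other.

One change separates the two: the cyanomethyl member has a cyanomethyl group on N7, and the trifluoromethyl member has a trifluoromethyl group there. Left-hand side of each member: two separate molecules. One is the nitrile sulfide, the same in both, with a trifluoromethyl group on C3, a triple bond C3-N5, and N5 joined to S1; N5 carries a formal plus charge and S1 a formal minus charge. The other is the imine, with a double bond N7-C9, and a phenyl group and a hydrogen on C9. Right-hand side of each member: one molecule containing a five-membered ring. Reading round that ring gives N7, C3, N5, S1, C9, and back to N7. The right-hand side has two bonds that the left-hand side lacks: C3-N7 and S1-C9. No pair of atoms loses its bond outright. C3-N5 drops to a double bond, N7-C9 drops to a single bond, and the formal charges on N5 and S1 are gone. The changed group stands directly on N7 on both sides, so it sits on an atom whose bonds change. In the cyanomethyl member, a methylene carbon is attached to N7 and the cyano group lies one atom further off. In the trifluoromethyl member, the carbon attached to N7 bears the three fluorines, which lie one atom further off.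

Reactants and products keep their gas-phase structures, and the solvent model is applied to these in a single-point calculation; either member's reaction energy is a difference between the separate, relaxed molecules of the two sides: right-hand side less left-hand side; neither the kind of energy nor the level changes: each number is an electronic reaction energy at B3LYP-D3(BJ)/def2-SVP; reaction energies are ranked with their signs, the more negative being the lower, and not ranked at 1.0 kcal/mol or less apart.

In the gas phase the cyanomethyl member shows a reaction energy of -47.4 kcal/mol, the trifluoromethyl member one of -39.7 kcal/mol; the difference comes to 7.7 kcal/mol, and the lower value belongs to the cyanomethyl member.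

For the reaction energy in a conductor-like polarizable continuum model of acetonitrile the calculation returns -46.3 kcal/mol for the cyanomethyl member and -38.8 kcal/mol for the trifluoromethyl member; the two differ by 7.5 kcal/mol, with the cyanomethyl member the lower.

Subtracting the cyanomethyl member's reaction energy from the trifluoromethyl member's gives the energy of a formal exchange: the trifluoromethyl member's reaction forwards, the cyanomethyl member's backwards.

On going from the gas phase to the conductor-like model of acetonitrile the reaction energy of the cyanomethyl member shifts by +1.1 kcal/mol, the one of the trifluoromethyl member by +0.9 kcal/mol; the difference between the two changes by 0.2 kcal/mol, from +7.7 kcal/mol to +7.5 kcal/mol.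

For this class the count runs over 67 pairs, which draw on 56 reactions: 1.8 kcal/mol is the median size of a difference's change, 2.6 kcal/mol that of a reaction energy's shift; in eight pairs out of ten the change is 2.4 kcal/mol or less; ranking is possible in the gas phase for 51 pairs: in the conductor-like model of acetonitrile the ranking comes out the same in 48, opposite in 1, too close to call in 2; this pair is part of that count.

For a pair of the class that was not counted, carry the difference in the gas phase over unchanged; eight times out of ten the difference in the conductor-like model of acetonitrile lies within 2.4 kcal/mol of that; in 48 of the 51 ranked pairs the lower member stays the same; the 1.8 kcal/mol of a difference compares with 2.6 kcal/mol for a reaction energy on its own: larger, though not double; what is measured is the change of medium, not the error of the continuum model.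

Carried over unchanged, this pair's difference would be off by 0.2 kcal/mol, within the 2.4 kcal/mol allowed; the cyanomethyl member stays the lower member, in the gas phase and in the conductor-like model of acetonitrile.

How often such an estimate holds was counted on some computed cases of the class; for further cases it may hold less often.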